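`CC(=O)[N:2]1[CH2:4][CH:9]=[C:5]1C#N`

The reactant is built on a four-membered ring with one nitrogen atom. An acetyl group sits on the ring nitrogen N2, and a cyano group sits on C5, the ring carbon that is also bonded to N2. C5 carries the double bond of the ring, to C9, while C4, the methylene carbon, links C9 back to N2. The step as drawn is `CC(=O)[N:2]1[CH2:4][CH:9]=[C:5]1C#N>>CC(=O)/[N:2]=[C:5](\C#N)[CH:9]=[CH2:4]`. As drawn, from left to right, this step is a ring opening of N-acyl-2-azetines to N-acyl-1-azadienes. In it N2-C4 breaks. N2-C5 rises to a double bond, C9-C4 rises to a double bond, and C5-C9 drops to a single bond. How high is the saddle point that separates these two structures? And what does the phrase "the barrier" stand for, when one saddle point can be quoted in several kinds of energy and at several levels of theory?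

The answer needs a convention, and the starting one is this: unless the sentence names something else, read every energy as electronic energy at ωB97M-V/def2-TZVP on geometries from B3LYP-D3(BJ)/def2-SVP in the gas phase and every barrier as measured from the reactant at its lowest located minimum. On that footing the ring opening has a barrier of 37.7 kcal/mol in electronic energy above the reactant at its lowest located minimum at ωB97M-V/def2-TZVP//B3LYP-D3(BJ)/def2-SVP in the gas phase. What becomes of this number once the vibrations of the molecule enter? Zero-point energy brings a barrier of 35.8 kcal/mol in electronic energy with zero-point energy above the reactant at its lowest located minimum at ωB97M-V/def2-TZVP//B3LYP-D3(BJ)/def2-SVP in the gas phase. Enthalpy brings a barrier of 35.7 kcal/mol in enthalpy above the reactant at its lowest located minimum at ωB97M-V/def2-TZVP//B3LYP-D3(BJ)/def2-SVP in the gas phase. Free energy brings a barrier of 36.0 kcal/mol in free energy (harmonic, 1 atm) above the reactant at its lowest located minimum at ωB97M-V/def2-TZVP//B3LYP-D3(BJ)/def2-SVP in the gas phase. At B3LYP-D3(BJ)/def2-SVP in the gas phase, free energy (harmonic, 1 atm) in place of electronic energy lowers the barrier, counted from the reactant at its lowest located minimum, by 1.7 kcal/mol. The treatment of low modes after Grimme places the entropy of each vibration between that of a harmonic oscillator and that of a free rotor, the softer the vibration the closer to the rotor, while zero-point energy and enthalpy stay harmonic. This treatment brings a barrier of 35.8 kcal/mol in free energy (low modes after Grimme, 1 atm) above the reactant at its lowest located minimum at ωB97M-V/def2-TZVP//B3LYP-D3(BJ)/def2-SVP in the gas phase. The last choice is the standard state, with a barrier of 36.0 kcal/mol in free energy (harmonic, 1 M) above the reactant at its lowest located minimum at ωB97M-V/def2-TZVP//B3LYP-D3(BJ)/def2-SVP in the gas phase and a barrier of 35.8 kcal/mol in free energy (low modes after Grimme, 1 M) above the reactant at its lowest located minimum at ωB97M-V/def2-TZVP//B3LYP-D3(BJ)/def2-SVP in the gas phase.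

What does the barrier do when the structures stay fixed and the method of computing the energy changes? Side by side, the barrier in electronic energy above the reactant at its lowest located minimum in the gas phase, always with the saddle point and the minima on both sides as optimised at B3LYP-D3(BJ)/def2-SVP, comes to 36.6 kcal/mol at B3LYP-D3(BJ)/def2-SVP, 39.2 kcal/mol at M06-2X/6-311+G(d,p), 39.5 kcal/mol at ωB97X-D/def2-TZVP and 37.7 kcal/mol at ωB97M-V/def2-TZVP. From B3LYP-D3(BJ)/def2-SVP to M06-2X/6-311+G(d,p)//B3LYP-D3(BJ)/def2-SVP the barrier, counted from the reactant at its lowest located minimum, rises by 2.6 kcal/mol; both barriers are in electronic energy in the gas phase. From B3LYP-D3(BJ)/def2-SVP to ωB97X-D/def2-TZVP//B3LYP-D3(BJ)/def2-SVP the barrier, counted from the reactant at its lowest located minimum, rises by 2.9 kcal/mol; both barriers are in electronic energy in the gas phase.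

The path ends at the open chain `[CH2:4]=[CH:9]/[C:5](C#N)=[N:2]/C(C)=O`, with N2 double-bonded to C5 and C9 double-bonded to C4, the acetyl group still on N2 and the cyano group still on C5. The step has a reaction energy of -5.9 kcal/mol in electronic energy between the minima at the two ends of the path at B3LYP-D3(BJ)/def2-SVP in the gas phase. It also has a reaction energy of -6.4 kcal/mol in electronic energy between the minima at the two ends of the path at ωB97M-V/def2-TZVP//B3LYP-D3(BJ)/def2-SVP in the gas phase.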